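`N[N:7]=[CH2:6].[H]/N=[CH:3]\[OH:4]`

Two bonds have to be made in this step, C6-C3 and N7-O4, and one bond, C3-O4, has to be broken. The partners are `N[N:7]=[CH2:6]` and `[H]/N=[CH:3]\[OH:4]`. In the product `[H]/N=[CH:3]\[CH2:6][N:7](N)[OH:4]` the methylene carbon C6 is attached to the imine carbon C3, and the hydroxyl oxygen O4 has left C3 for N7, which keeps its amino group. As drawn, C6-N7 drops to a single bond in the same step. The hydroxyl group is thus handed from carbon to nitrogen while the carbon skeleton is extended by one atom. At the saddle point the reacting atoms C3, O4, N7 and C6 form a ring of four atoms.

The saddle point and the minima on both sides of it were optimised at B3LYP-D3(BJ)/def2-SVP in the gas phase; the two remaining levels enter as single points on those structures. Two questions are open for a case of this kind. How high is the barrier at the level that produced the structures? And by how much does the number differ when each of the two other levels evaluates the same structures?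

As to conventions, what follows is electronic energy at B3LYP-D3(BJ)/def2-SVP in the gas phase wherever nothing else is named, with each barrier counted from the separated molecules. For the passage through the four-membered arrangement the calculation gives a 69.1 kcal/mol barrier in electronic energy above the separated molecules at B3LYP-D3(BJ)/def2-SVP in the gas phase. The single point with the next method yields a 78.0 kcal/mol barrier in electronic energy above the separated molecules at M06-2X/def2-TZVP//B3LYP-D3(BJ)/def2-SVP in the gas phase. Set against the geometry's own level, in electronic energy in the gas phase, the change from B3LYP-D3(BJ)/def2-SVP to M06-2X/def2-TZVP//B3LYP-D3(BJ)/def2-SVP raises the barrier, counted from the separated molecules, by 8.8 kcal/mol. The third treatment returns a 74.2 kcal/mol barrier in electronic energy above the separated molecules at ωB97M-V/def2-TZVP//B3LYP-D3(BJ)/def2-SVP in the gas phase. Here, in electronic energy in the gas phase, the change from B3LYP-D3(BJ)/def2-SVP to ωB97M-V/def2-TZVP//B3LYP-D3(BJ)/def2-SVP raises the barrier, counted from the separated molecules, by 5.1 kcal/mol.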